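Question: for the loss of dinitrogen from the methyl-substituted ring `Cn1ncnn1`, how high is the barrier, how long are the two breaking bonds at the transition state, and where on the path does that transition state stand?

The forecaster could see the drawn structures, the list of bonds that change, the level and the medium; it saw no energy, no length and no bond order. The structures themselves say this. In `C[n:2]1[n:8][n:5][cH:9][n:1]1` five atoms make up the ring, four of them nitrogen, and the methyl group stands on N2. C9-N5 breaks and N2-N8 breaks. N5 and N8 leave as `N#N`, and C9, N1 and N2 stay behind as the open chain `[CH:9]#[N+:1][N-:2]C`, drawn with a negative formal charge on N2 and a positive one on N1. The reacting atoms form a ring of five atoms at the transition state.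

The forecaster reasoned that the delocalized ring would have to give up its stabilization before either bond could stretch. It expected the chain fragment to be costly in energy beside a stable dinitrogen, so that the step should run uphill. From an uphill step the forecaster inferred that the saddle point should look like the products, and it guessed a late transition state. Two ring bonds breaking with scant new bonding in return should, the forecaster argued, give a high barrier. For the lengths, the forecaster thought that N2 could carry the growing negative character, so that N2-N8 should be the more stretched of the two. It expected C9-N5 to be held back while C9 was still building up its bond to N1.

Now the calculation, geometry before energy. The ring starts with C9-N5 measuring 1.35 Å at the reactant end of the path and N2-N8 measuring 1.33 Å. At the saddle point the calculation gives 1.80 Å for C9-N5 and 2.22 Å for N2-N8 at the transition state. For what follows, charges are IAO charges and bond orders are Wiberg bond orders in the IAO basis, at B3LYP-D3(BJ)/def2-SVP. The calculation finds that C9-N5 has covered 62% of the way to its product bond order at the transition state, and that N2-N8 has covered 77% of the way to its product bond order. The departing pair shows N5-N8 with a bond order of 2.55. As for the course of events, along the path the bonds change in one stage.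

For the energies, the level is ωB97M-V/def2-TZVP//B3LYP-D3(BJ)/def2-SVP in the gas phase and the energies are given in electronic energy, unless something else is named; a barrier is counted from the minimum at the reactant end of the path. The calculation gives a barrier of 52.8 kcal/mol in electronic energy above the minimum at the reactant end of the path at ωB97M-V/def2-TZVP//B3LYP-D3(BJ)/def2-SVP in the gas phase. Between the two ends it gives a reaction energy of 25.2 kcal/mol in electronic energy between the minima at the two ends of the path at ωB97M-V/def2-TZVP//B3LYP-D3(BJ)/def2-SVP in the gas phase.

The verdicts, guess by guess. On the height of the climb: the blind forecast of 43.0 kcal/mol for the barrier in electronic energy above the minimum at the reactant end of the path at ωB97M-V/def2-TZVP//B3LYP-D3(BJ)/def2-SVP in the gas phase came out 9.8 kcal/mol too low. On the place of the saddle point: the blind forecast that the transition state would be late holds: this is a late transition state. On the carbon-nitrogen distance: the blind forecast of 2.05 Å for C9-N5 at the transition state came out 0.25 Å too long. On the nitrogen-nitrogen distance: the forecast of 2.20 Å for N2-N8 came out 0.02 Å too short, which counts as a hit.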